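I start where the forecaster started. The forecaster thought of an acyl shift inside one molecule. Let me check that against the drawing. The reactant is `CN(C=O)C(=O)O`, with labels `C[N:3]([CH:5]=O)[C:1](O)=[O:4]`. N3 carries a methyl group, the formyl carbon C5 and the carboxyl carbon C1. C1 carries a hydroxyl group and the doubly bonded O4. The product is `C/[N:3]=[C:1](\O)[O:4][CH:5]=O`. There C5 sits on O4. So N3-C5 breaks and C5-O4 forms. N3-C1 rises to a double bond. C1-O4 drops to a single bond. The reacting atoms N3, C1, O4 and C5 close a ring of four atoms. I accept that reading and move on.

Now the forecaster's reasoning. The forecaster argued that a ring of four atoms should be a poor frame for such a transfer. It reasoned that the lone pair on the oxygen would have poor overlap with the migrating carbon while that carbon is still held by the nitrogen. It pictured the migrating carbon in a roughly tetrahedral arrangement, with both partial bonds expected to be long. The forecaster judged that the neighbouring groups would give little help. The forecaster held that the product should be less stable than the starting material. It concluded that the transition state should therefore look like the product. The forming bond was expected to be already fairly short, and the breaking bond was expected to be appreciably stretched. For the height, the forecaster reasoned from what uncatalysed shifts of this kind without a proton relay should cost. It thought that the unfavourable energy balance would push the value toward the upper part of that range.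

That is the forecast. Now I go to the calculation, geometry before energy.

What are the endpoints of the two bonds? The calculation gives N3-C5 measuring 1.40 Å at the reactant end of the path. It also gives C5-O4 measuring 1.38 Å at the product end of the path. These are my reference values.

What does the saddle point look like? The calculation gives lengths of 1.71 Å for C5-O4 and 1.90 Å for N3-C5 at the transition state. I note both and go on.

How far along are the bonds? I need a convention here: the bond orders are of Wiberg's kind, in the IAO basis and the charges are IAO charges, at B3LYP-D3(BJ)/def2-SVP. By the calculation, C5-O4 has made 52% of its change in bond order at the transition state. For the other bond, N3-C5 has made 62% of its change in bond order. As one figure, on average the two forming and breaking bonds stand at 57% of their change in bond order. The calculation also gives a synchronicity of 0.91 at the transition state. On the shape of the path, the path runs in two stages through a single transition state, with no minimum between them.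

What about the two bonds of the ring that stay in place? The calculation finds N3-C1 with a bond order of 1.51 at the transition state and C1-O4 with a bond order of 1.23.

The charge on the migrating carbon is next. The calculation gives C5 with a charge of 0.32 e at the reactant end of the path, and then C5 with a charge of 0.39 e at the transition state.

Now the energies. A convention again: energies are given in electronic energy at ωB97M-V/def2-TZVP//B3LYP-D3(BJ)/def2-SVP in the gas phase, unless something else is named, and a barrier is counted from the minimum at the reactant end of the path. The climb comes out in the calculation as a 39.7 kcal/mol barrier in electronic energy above the minimum at the reactant end of the path at ωB97M-V/def2-TZVP//B3LYP-D3(BJ)/def2-SVP in the gas phase. Across the whole step the calculation gives a reaction energy of 19.7 kcal/mol in electronic energy between the minima at the two ends of the path at ωB97M-V/def2-TZVP//B3LYP-D3(BJ)/def2-SVP in the gas phase.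

I have what I need. I take the verdicts one at a time.

On one distance: the blind forecast of 1.70 Å for C5-O4 at the transition state came out 0.01 Å too short, which counts as a hit.

On the other distance: the forecast of 1.95 Å for N3-C5 came out 0.05 Å too long, which counts as a hit.

On the height: the blind forecast of 40.0 kcal/mol for the barrier in electronic energy above the minimum at the reactant end of the path at ωB97M-V/def2-TZVP//B3LYP-D3(BJ)/def2-SVP in the gas phase came out 0.3 kcal/mol too high, which counts as a hit.

On the place of the saddle point along the path: the blind forecast that the transition state would be late does not hold: this is a central transition state.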